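`CC(=O)[C:1]#[N+:9][O-:7].C[C:5](c1c(F)c(F)c(F)c(F)c1F)=[O:6]`

Begin with the ring of atoms in which the bonds change: there are five of them, C1, N9, O7, C5 and O6, and you can find each one by its label in `CC(=O)[C:1]#[N+:9][O-:7].C[C:5](c1c(F)c(F)c(F)c(F)c1F)=[O:6]>>CC(=O)[C:1]1=[N:9][O:7][C@:5](C)(c2c(F)c(F)c(F)c(F)c2F)[O:6]1`. As drawn, from left to right, this step is a 1,3-dipolar cycloaddition of a nitrile oxide to a carbonyl group.

What stands on the left? Two molecules. The first is the nitrile oxide: C1 is triple-bonded to N9, N9 bears a formal plus charge, O7 on N9 bears a formal minus charge, and an acetyl group sits on C1. The second is an aryl methyl ketone: C5 is the carbonyl carbon, double-bonded to O6, and it carries a methyl group and a pentafluorophenyl ring.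

What stands on the right? One molecule, in which those five atoms are closed into a ring. Which bonds are new? Two bonds form: C1-O6 joins the carbonyl oxygen to the carbon of the nitrile oxide, and O7-C5 joins the oxygen of the nitrile oxide to the carbonyl carbon. Which bonds are gone? As drawn, none is lost outright. C1-N9, triple on the left, is a double bond on the right, and O6-C5 drops to a single bond. You will find the formal charges on N9 and O7 absent from the product. Now look at C5 on the right: it is bonded to both O6 and O7, and it is a stereocentre, drawn with one defined configuration.

Energies, geometries and harmonic frequencies alike come from B3LYP-D3(BJ)/def2-SVP, gas phase; both reaction energies are differences between the separate, relaxed molecules of the two sides, product side less reactant side; in this class two molecules become one; 298.15 K, every species an ideal gas at 1 atm; the entropy term means minus the temperature times the entropy of the product side less that of the reactant side, so lost entropy shows as a plus. This step's reaction energy: -30.0 kcal/mol in electronic energy, -12.0 kcal/mol in free energy; the correction is +18.0 kcal/mol. One molecule is left where two moved and turned freely, their lost motion now vibration: the entropy term alone comes to +15.9 kcal/mol; zero-point energy and thermal enthalpy make up the other +2.1 kcal/mol of the correction. For the 30,148 computed steps of whatever class in which two molecules become one, the largest with 28 non-hydrogen atoms, +18.1 kcal/mol is the median correction, and from +16.0 kcal/mol to +19.8 kcal/mol lie four in five; where no class is known, the rule by the count of molecules serves: add 18.1 kcal/mol to the electronic reaction energy and keep a margin of 2.1 kcal/mol. That count is mostly of cycloadditions, though, and a whole class of any kind can lie outside its margin, often at about 15 kcal/mol. Taken by itself, this class has 75 counted steps with a median correction of +17.4 kcal/mol, and +16.2 kcal/mol to +18.4 kcal/mol holds four in five; the step told here stands inside that range. With the class known, add 17.4 kcal/mol to a further step's electronic reaction energy to get the one in free energy, with a margin of 1.2 kcal/mol (how far that range reaches from its median: at least four in five of the counted steps stay within that margin); what the margin covers is the correction's spread, not the error of a reaction energy. For this step the estimate by the count of molecules is -11.9 kcal/mol, the computed value -12.0 kcal/mol: 0.1 kcal/mol away, inside the count's margin of 2.1 kcal/mol. The class's rule, worked likewise: -30.0 kcal/mol plus 17.4 kcal/mol gives -12.6 kcal/mol, and that lies 0.6 kcal/mol from the computed -12.0 kcal/mol, inside the class's margin of 1.2 kcal/mol; the nearer estimate is the one by the count of molecules. B3LYP-D3(BJ)/def2-SVP puts this step's electronic reaction energy too high: on the same geometries ωB97M-V/def2-TZVP gives -38.6 kcal/mol.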